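A forecaster handed only the structures would look first at the allyl group on the sulfoxide sulfur in `N#Cc1c(N)nc2c(C#N)c(N3CCCC3)nn2c1[S@@:7]([CH2:2][CH:8]=[CH2:5])=[O:9]>>[CH2:2]=[CH:8][CH2:5][O:9][S:7]c1c(c(N)nc2n1nc(c2C#N)N1CCCC1)C#N`. This is a [2,3]-sigmatropic shift of an allyl sulfoxide. In the reactant S7 carries O9, the methylene carbon C2 of the allyl group and a carbon of a fused bicyclic ring system. That ring system bears two cyano groups, an amino group and a pyrrolidine ring. In the product S7 keeps the ring carbon and O9, and O9 is bonded to C5, the terminal carbon of the allyl unit. Between the two structures C5-O9 forms and C2-S7 breaks, while S7-O9 and C5-C8 each drop to a single bond and C8-C2 rises to a double bond.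

The forecaster judged the fused ring strongly electron-poor and it thought the amino and pyrrolidine donors a partial offset. Such a ring should stabilise the electron density developing on sulfur, and it should stabilise the product as well. The barrier should therefore sit modestly below that of a simple aryl allyl sulfoxide. The forecaster assumed an endothermic step and it expected a somewhat product-like transition state. It reasoned that sulfur's long, soft bonds would leave C2-S7 well stretched at the transition state. C5-O9 should be long there too, but fairly advanced.

Structures and energies stem from a neural network potential, OrbMol v2. Energies are gas-phase electronic energy, counted from the minimum on the reactant side. In the calculation this step has a barrier of 20.3 kcal/mol, and the blind guess of 18.0 kcal/mol for the barrier came out 2.3 kcal/mol too low. The path was traced from one initial conformer.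

The bond orders are Wiberg's, from GFN2-xTB. Among the bonds whose drawn multiplicity changes stand S7-O9 with a bond order of 1.65 at the transition state, C8-C2 with a bond order of 1.45 and C5-C8 with a bond order of 1.50. The carbon-oxygen bond that forms and the carbon-sulfur bond that breaks appear as C5-O9 with a bond order of 0.29 and C2-S7 with a bond order of 0.38.

Turn now to the breaking bond, which spans C2-S7 measuring 1.84 Å at the start of the path and C2-S7 measuring 2.38 Å at the saddle. The guess of 2.40 Å for C2-S7 was 0.02 Å too long. The forming bond has C5-O9 at 1.46 Å at the end of the path and C5-O9 measuring 2.07 Å at the saddle point. The forecast of 2.10 Å for C5-O9 lay 0.03 Å too long. The potential aims to copy ωB97M-V in def2-TZVPD. To match DFT on similar steps, the energy of the saddle point was lowered by three tenths of a kcal/mol.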